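Question: in `Clc1ccccc1/[CH:4]=[CH:3]/[CH:1]=[CH:5]\[CH:9]=[CH2:2]>>Clc1ccccc1[C@H:4]1[CH2:2][CH:9]=[CH:5][CH:1]=[CH:3]1`, which bonds change between the labelled atoms, and what barrier belongs to the step?

The open chain carries one substituent. C4 bears a hydrogen and a benzene ring with a chlorine ortho to the point of attachment; C2, at the other end of the chain, is a bare methylene end with two hydrogens. The inner carbons C3, C1, C5 and C9 each carry one hydrogen and nothing else. The reactant `[CH2:2]=[CH:9]/[CH:5]=[CH:1]\[CH:3]=[CH:4]\c1ccccc1Cl` is a triene with its three double bonds in a row, C3-C4, C5-C1 and C2-C9, joined through the single bonds C1-C3 and C9-C5. As drawn, the C3-C4 double bond is trans, with the aryl ring and C1 on opposite sides, and the C5-C1 double bond is cis, with C3 and C9 on the same side.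

The step drawn here, read from left to right, is a 6 pi electrocyclic ring closure.

The two chain ends are C4 and C2, and they join: the C2-C4 bond forms, the one new sigma bond of the step, and no bond breaks. C3-C4, C5-C1 and C2-C9 each drop to a single bond. C1-C3 rises to a double bond, and C9-C5 rises to a double bond. No bond of the benzene ring and no carbon-chlorine bond stands among those that change, and every hydrogen stays on its carbon.

The product `Clc1ccccc1[C@@H:4]1[CH:3]=[CH:1][CH:5]=[CH:9][CH2:2]1` is a cyclohexadiene, a six-membered carbon ring with two conjugated double bonds. Its C4 now bears the aryl ring, a hydrogen, C3 and C2, and is a stereocentre drawn with one configuration; C2 is a ring methylene.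

B3LYP-D3(BJ)/def2-SVP for energies, geometries and harmonic frequencies alike, an ideal gas at 298.15 K and 1 atm; in this class one molecule passes through the saddle point, and barriers count from the reactant at its lowest located minimum. A Gibbs free energy of activation adds to the electronic barrier the changes in zero-point energy, thermal enthalpy and, times minus the temperature, entropy. In electronic energy 26.7 kcal/mol, in free energy 27.9 kcal/mol: this reaction's correction comes to +1.2 kcal/mol. The entropy term alone comes to +2.2 kcal/mol: a single molecule keeps its translation and nearly all its rotation on the way to the saddle point. Four in five of 173 counted reactions of the class show a correction from 0.0 kcal/mol to +1.3 kcal/mol, median +0.8 kcal/mol; here it lies inside that range. What to try on a further reaction of the class: add 0.8 kcal/mol, allow a margin of 0.8 kcal/mol; at least four cases in five stayed inside that. This reaction's own sum, 27.5 kcal/mol, misses the computed 27.9 kcal/mol by 0.4 kcal/mol: inside the margin.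

How often such an estimate holds was counted on some computed cases of the class; for further cases it may hold less often.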